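On seeing the two structures, the forecaster thought of a linear dipole meeting a plain double bond. The step as drawn is `C[C:5]#[N+:6][CH2-:7].CCC[C:3](C)=[CH2:1]>>CCC[C@@:3]1(C)[C:5](C)=[N:6][CH2:7][CH2:1]1`. The step drawn here, read from left to right, is a 1,3-dipolar cycloaddition of a nitrile ylide to an alkene. Partner A is `[CH2-:7][N+:6]#[C:5]C`, which bears C5, N6 and C7, and partner B is `[CH2:1]=[C:3](C)CCC`, which bears C1 and C3.

What can be read off the drawing? In partner A, the chain of C5, N6 and C7 runs from a carbon that carries a methyl group, through a nitrogen with a formal positive charge, to a methylene end with a formal negative charge. In partner B, C1 is the terminal methylene of the double bond, and C3 carries a methyl group and a propyl chain. Two bonds form, C5-C3 and C7-C1, and C3-C1 drops to a single bond, while C5-N6 drops from a triple to a double bond. The product `CCC[C@]1(C)CCN=C1C` holds a five-membered ring with one nitrogen in it and one carbon-nitrogen double bond.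

How high should the barrier be? The forecaster reasoned that a nitrile ylide should be among the most reactive dipoles. It argued that a high-lying filled orbital on C7 and a small gap to the alkene should keep the barrier low. The forecaster judged that the methyl group and the propyl chain on C3 should raise it somewhat.

How should the two new bonds compare? The forecaster pictured C7 as the nucleophilic end of the dipole, probably mistakenly, since in a nitrile ylide that end is usually the nitrile carbon, here C5. It expected C7 to attack the terminal carbon C1. It reasoned that positive character would then collect on C3, where the two alkyl groups should stabilize it, but this was a mistake, since attack by a nucleophile on C1 would put negative character on C3. The forecaster expected C7-C1 to be well advanced at the saddle point, and it expected C5-C3 to trail far behind. It guessed C7-C1 as the shorter forming bond and C5-C3 as the longer one.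

What should the transition state look like as a whole? The forecaster reasoned that a low barrier and a strongly exothermic ring closure would make it early. It pictured an alkene only slightly pyramidalized and a dipole only slightly bent.

Now the calculation. Unless something else is named, an energy here is an electronic energy at ωB97M-V/def2-TZVP on geometries from B3LYP-D3(BJ)/def2-SVP in the gas phase and a barrier is counted from the separated molecules. For the step as a whole, the calculation gives a reaction energy of -76.8 kcal/mol between the separate, relaxed molecules of the two sides, in electronic energy at ωB97M-V/def2-TZVP//B3LYP-D3(BJ)/def2-SVP in the gas phase.

What does it take to bring the two partners to the saddle point? The 11.1 kcal/mol of electronic energy to distort partner A, the 5.9 kcal/mol of electronic energy to distort partner B and the electronic interaction energy of -11.0 kcal/mol between them add up to the barrier of 6.0 kcal/mol in electronic energy above the separated molecules at B3LYP-D3(BJ)/def2-SVP in the gas phase. The electronic distortion energy of partner B at B3LYP-D3(BJ)/def2-SVP in the gas phase, 5.9 kcal/mol, is smaller than that of partner A, 11.1 kcal/mol.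

How high is the barrier across the methods tried? One set of structures, the saddle point and the minima on both sides as optimised at B3LYP-D3(BJ)/def2-SVP, gives a barrier in electronic energy above the separated molecules in the gas phase of 6.0 kcal/mol at B3LYP-D3(BJ)/def2-SVP, 9.3 kcal/mol at M06-2X/def2-TZVP, 8.1 kcal/mol at ωB97X-D/def2-SVP, 9.9 kcal/mol at ωB97X-D/def2-TZVP and 8.8 kcal/mol at ωB97M-V/def2-TZVP. The blind forecast of 9.0 kcal/mol for the barrier in electronic energy above the separated molecules at ωB97M-V/def2-TZVP//B3LYP-D3(BJ)/def2-SVP in the gas phase proved 0.2 kcal/mol too high, which counts as a hit.

Where do the forming bonds stand at the saddle point? This structure shows a single imaginary frequency of 341i cm-1. Between the two substituted carbons, the optimised geometry has C5-C3 at 2.42 Å at the transition state. The forecast of 2.62 Å for C5-C3 proved 0.20 Å too long. Between the two methylene ends, the computed geometry has C7-C1 at 2.50 Å. The forecast of 2.22 Å for C7-C1 proved 0.28 Å too short. C7-C1 at the transition state, 2.50 Å, is longer than C5-C3, 2.42 Å. Ring closure then brings C5-C3 at 1.54 Å at the product end of the path and C7-C1 at 1.54 Å.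

How does the motion over the saddle point divide between the two bonds? C5-C3 makes up 34% of the stretching of the two forming bonds in the imaginary mode, and C7-C1 makes up 66% of the stretching of the two forming bonds in the imaginary mode.

Next come the electrons. The bond orders are of Wiberg's kind, in the IAO basis and the charges are IAO charges, at B3LYP-D3(BJ)/def2-SVP. The forming bonds show a bond order of 0.22 for C5-C3 at the transition state and a bond order of 0.24 for C7-C1. Two other bonds show a bond order of 1.66 for C3-C1 and a bond order of 1.44 for C7-N6. Between the partners, partner A has given up 0.10 e of charge at the transition state, and partner B has taken up 0.10 e of charge at the transition state.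

How far along the path does the saddle point lie? Along the path the bonds change in one stage. On average the two forming bonds stand at 24% of their change in bond order at the transition state. C7-C1 and C5-C3 are about equally far along at the transition state. The blind forecast that the transition state would be early holds: the transition state is early.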